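Let us put the step on the board: `c12OC(N)=C([C@@H](c2cc(-c2cccc(N)c2)cc1)CC(=O)OC[C:4]#[CH:1])C#N.c1(ccc(OC)cc1)[N:7]=[N+:6]=[N-:2]>>c12OC(N)=C(C#N)[C@H](CC(OC[c:4]3[cH:1][n:2][n:6][n:7]3-c3ccc(cc3)OC)=O)c2cc(-c2cccc(N)c2)cc1`. The forecaster thought that nothing in the rest of the large substrate would touch the reacting atoms. We can read the drawing for ourselves. C1 is the terminal alkyne carbon, and C4 is the alkyne carbon that carries the methylene of the ester. N2 is the end nitrogen of the azide, and N7 is the nitrogen that bears the anisyl ring, with the methoxy group para to it. Two bonds form, C1-N2 and C4-N7, and they close a new ring. The substrate also carries a cyano group, an amino group and an aminophenyl ring.

Let us take the barrier next. The forecaster judged that the alkyne would be unactivated, and that the ester oxygen would withdraw only weakly by induction across the methylene. The forecaster thought that the para-methoxy group would change the barrier little. The forecaster reasoned that the main cost would be the bending of the linear azide and of the alkyne. The forecaster reasoned that counting from the two partners in contact would add to that cost, because some contacts between them would be lost at the geometry of the transition state. The forecaster expected one further mild cost, since the substituted alkyne carbon would face the aryl-bearing nitrogen.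

Then the two forming bonds. The forecaster mistook N2 for the end with the most nucleophilic density, which in an azide is the substituted nitrogen N7, and reasoned that N2 would close on the unsubstituted C1 with an open approach. The forecaster expected C4-N7 to be the longer of the two at the transition state, since C4 would bring its substituent and N7 its aryl ring to the approach.

Now we turn to the calculation. The reaction is a cycloaddition of an azide to a terminal alkyne that gives the 1,5-triazole. The neural network potential OrbMol v2 produced both energies and geometries. The potential approximates ωB97M-V/def2-TZVPD. Geometries and energies both include a correction from a small network trained on like steps at the potential's target DFT level. Barriers are counted from the complex of both partners, as gas-phase electronic energy.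

How high is the climb? It comes out as a 23.8 kcal/mol barrier. The blind forecast of 24.0 kcal/mol for the barrier came out 0.2 kcal/mol too high. The step as a whole has an energy of reaction of -67.5 kcal/mol from the first minimum to the last. The barrier counts from a single conformer and arrangement of the partners, and a lower one is not ruled out.

We go to the saddle point, and Wiberg bond orders and charges stem from GFN2-xTB. The alkyne carbons share a C1-C4 bond order of 2.59 at the transition state. The azide chain has an N7-N6 bond order of 1.45 and an N6-N2 bond order of 2.07. Between the partners we find a C1-N2 bond order of 0.29 and a C4-N7 bond order of 0.22.

What of the distances? In the product we have C1-N2 at 1.36 Å in the path's last minimum and C4-N7 at 1.36 Å at the product end of the path. On the terminal carbon, the saddle point shows C1-N2 measuring 2.10 Å at the saddle point. The guess of 2.11 Å for C1-N2 came out 0.01 Å too long. Across the ring, on the substituted carbon, we write down C4-N7 at 2.18 Å at the transition state. The guess of 2.25 Å for C4-N7 lay 0.07 Å too long.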